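Read the groups off the drawing, `FC(F)/[CH:8]=[CH:1]/[O:6][CH2:5][C:7]#[CH:2]>>FC(F)[C@@H:8]([CH:2]=[C:7]=[CH2:5])[CH:1]=[O:6]`. The difluoromethyl group sits on C8, and C8 is doubly bonded to C1, which carries O6. The other side of O6 holds the methylene carbon C5, joined to C7, and C7 is triply bonded to C2, the alkyne end with its one hydrogen.

Which bonds change? C8-C2 forms and O6-C5 breaks, while C1-O6 rises to a double bond, C8-C1 drops to a single bond, C5-C7 rises to a double bond and C7-C2 drops from a triple to a double bond. That leaves an aldehyde at C1 and an allene running from C2 through C7 to C5. The reacting atoms form a ring of six atoms at the transition state.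

As drawn, from left to right, this step is a propargyl Claisen-type [3,3]-sigmatropic rearrangement to an allene.

What would you expect from the structures alone? The forecaster reasoned that the difluoromethyl group on C8 would leave the vinyl terminus less electron rich and raise the barrier relative to an unsubstituted vinyl ether. It reasoned that the change from alkyne to allene would cost some driving force. The forecaster expected the new carbonyl double bond to keep the step clearly exothermic.

So how high is the climb? Barriers are counted from the reactant at its lowest located minimum; unless something else is named they are given in electronic energy, in the gas phase, at ωB97M-V/def2-TZVP//B3LYP-D3(BJ)/def2-SVP. The calculation gives a 33.0 kcal/mol barrier in electronic energy above the reactant at its lowest located minimum at ωB97M-V/def2-TZVP//B3LYP-D3(BJ)/def2-SVP in the gas phase. On the height of the climb, the blind forecast of 30.0 kcal/mol for the barrier in electronic energy above the reactant at its lowest located minimum at ωB97M-V/def2-TZVP//B3LYP-D3(BJ)/def2-SVP in the gas phase lies 3.0 kcal/mol under the calculated value.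

Now walk through the kinds of energy. What does zero-point energy do? You get a 31.1 kcal/mol barrier in electronic energy with zero-point energy above the reactant at its lowest located minimum at ωB97M-V/def2-TZVP//B3LYP-D3(BJ)/def2-SVP in the gas phase.

The enthalpy of activation is the heat needed to go from reactant to saddle point at constant pressure, which is the electronic energy difference with the zero-point and thermal terms included. For this step you find a 30.8 kcal/mol barrier in enthalpy above the reactant at its lowest located minimum at ωB97M-V/def2-TZVP//B3LYP-D3(BJ)/def2-SVP in the gas phase.

Free energy gives a 32.1 kcal/mol barrier in free energy (harmonic, 1 atm) above the reactant at its lowest located minimum at ωB97M-V/def2-TZVP//B3LYP-D3(BJ)/def2-SVP in the gas phase. Treat the low modes after Grimme and you have a 31.8 kcal/mol barrier in free energy (low modes after Grimme, 1 atm) above the reactant at its lowest located minimum at ωB97M-V/def2-TZVP//B3LYP-D3(BJ)/def2-SVP in the gas phase. And the standard state? You read a 32.1 kcal/mol barrier in free energy (harmonic, 1 M) above the reactant at its lowest located minimum at ωB97M-V/def2-TZVP//B3LYP-D3(BJ)/def2-SVP in the gas phase, and beside it a 31.8 kcal/mol barrier in free energy (low modes after Grimme, 1 M) above the reactant at its lowest located minimum at ωB97M-V/def2-TZVP//B3LYP-D3(BJ)/def2-SVP in the gas phase.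

What if you keep the geometries and change the method? With the saddle point and the minima on both sides kept as optimised at B3LYP-D3(BJ)/def2-SVP, the barrier in electronic energy above the reactant at its lowest located minimum in the gas phase comes to 27.2 kcal/mol at B3LYP-D3(BJ)/def2-SVP, 24.6 kcal/mol at B3LYP-D3(BJ)/6-31G(d), 32.7 kcal/mol at M06-2X/6-311+G(d,p), 34.1 kcal/mol at ωB97X-D/def2-TZVP and 33.0 kcal/mol at ωB97M-V/def2-TZVP. Take the shifts in turn. Set against B3LYP-D3(BJ)/def2-SVP, B3LYP-D3(BJ)/6-31G(d)//B3LYP-D3(BJ)/def2-SVP lowers the barrier, counted from the reactant at its lowest located minimum, by 2.6 kcal/mol, both in electronic energy in the gas phase. Next, set against B3LYP-D3(BJ)/def2-SVP, M06-2X/6-311+G(d,p)//B3LYP-D3(BJ)/def2-SVP raises the barrier, counted from the reactant at its lowest located minimum, by 5.5 kcal/mol, both in electronic energy in the gas phase. Then, set against B3LYP-D3(BJ)/def2-SVP, ωB97X-D/def2-TZVP//B3LYP-D3(BJ)/def2-SVP raises the barrier, counted from the reactant at its lowest located minimum, by 6.9 kcal/mol, both in electronic energy in the gas phase.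

And a continuum around the molecule? Going from the gas phase to a conductor-like polarizable continuum model of acetonitrile at B3LYP-D3(BJ)/def2-SVP, in electronic energy, raises the barrier, counted from the reactant at its lowest located minimum, by 1.8 kcal/mol. Next, going from the gas phase to the SMD (solvation model based on density) continuum model of acetonitrile at B3LYP-D3(BJ)/def2-SVP, in electronic energy, raises the barrier, counted from the reactant at its lowest located minimum, by 1.9 kcal/mol. Finally, going from the gas phase to the SMD (solvation model based on density) continuum model of toluene at B3LYP-D3(BJ)/def2-SVP, in electronic energy, moves the barrier, counted from the reactant at its lowest located minimum, by 0.6 kcal/mol, which counts as about the same.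

Where does the step lead? The path has a reaction energy in electronic energy between the minima at the two ends of the path at ωB97M-V/def2-TZVP//B3LYP-D3(BJ)/def2-SVP in the gas phase that comes to -22.0 kcal/mol. It also has a reaction energy in electronic energy between the minima at the two ends of the path at B3LYP-D3(BJ)/def2-SVP in the gas phase that comes to -24.3 kcal/mol. The calculation adds a reaction energy in electronic energy between the separate, relaxed molecules of the two sides at ωB97M-V/def2-TZVP//B3LYP-D3(BJ)/def2-SVP in the gas phase that comes to -20.1 kcal/mol. The blind forecast of -17.0 kcal/mol for the reaction energy in electronic energy between the separate, relaxed molecules of the two sides at ωB97M-V/def2-TZVP//B3LYP-D3(BJ)/def2-SVP in the gas phase lies 3.1 kcal/mol over the calculated value.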